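Two bonds have to be broken in `CC(=O)N(C)[C:9]1=[CH:2][C@@H:8](C)[S:5](=O)(=O)[CH2:3]1>>CC(=O)N(C)[C:9](/[CH:2]=[CH:8]\C)=[CH2:3].O=[S:5]=O`, C8-S5 and C3-S5, and no bond between atoms not already joined has to be made. The reactant is a cyclic sulfone, a five-membered ring of S5, C3, C9, C2 and C8. S5 carries two doubly bonded oxygen atoms and stands between the methylene carbon C3 and the saturated carbon C8. C2 and C9 are joined by the ring's one carbon-carbon double bond, and C3 is attached to C9. C8 is a stereocentre and bears a methyl group and one hydrogen. C2 bears one hydrogen. C9 bears an amide nitrogen, which carries a methyl group and an acetyl group. S5 leaves with its two oxygen atoms as sulfur dioxide, and the ring is open. What remains is an open-chain diene. C9-C3 rises to a double bond with C3 as a methylene end, C8-C2 rises to a double bond drawn with the methyl group on C8 and C9 on the same side, and C2-C9 drops to a single bond. This reaction's class has a card (a summary in numbers, counted over reactions of one class), which rests on 35 reactions of our own computing; each is, as drawn, a cheletropic loss of sulfur dioxide from a 3-sulfolene to a diene; without exception they start from a 3-sulfolene with a methyl group on a saturated ring carbon and a group on a double-bond carbon; the card takes, of each reaction, the path that forms the new stereogenic double bond in the (Z) form. The card's members are told apart by the group on the double-bond carbon farther from the methyl group; no other drawn feature differs among them. Electronic energies throughout, at ωB97M-V/def2-TZVP//B3LYP-D3(BJ)/def2-SVP in the gas phase; barriers are measured from the minimum at the reactant end of the path. The card's barriers: median 37.7 kcal/mol; eight in ten from 36.5 kcal/mol to 39.0 kcal/mol. How far the median of the others carries as an estimate, the members show: left out in turn and given it, they are missed by 0.9 kcal/mol on the mean; for 94% of them it lies within two kcal/mol. The card's estimate for this reaction, made without it, comes to 37.7 kcal/mol. The calculation on this reaction itself puts the barrier at 38.4 kcal/mol. This barrier lies inside the span in which eight of ten of the card's barriers lie. The estimate stands 0.7 kcal/mol too low, which is smaller than the 0.9 kcal/mol that the card errs by on the mean. Of the two breaking bonds the card counts, in each reaction, the shorter and the longer; at the saddle point, in eight of ten of the card's reactions the shorter breaking bond (C3-S5 here) measures between 2.16 Å and 2.30 Å; the card's estimate is 2.24 Å, the calculated length 2.22 Å; in eight of ten of the card's reactions the longer breaking bond (C8-S5 here) measures between 2.42 Å and 2.52 Å; the card's estimate is 2.46 Å, the calculated length 2.49 Å.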